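`CC[N+:5](=[CH2:3])[O-:1].O=S(=O)(c1ccc(Cl)cc1)[C:6]#[N:2]`

Look at what sits at the reacting atoms, as you can read it from the drawing: an ethyl group on N5, two hydrogens on C3 and a sulfonyl group on C6: `CC[N+:5](=[CH2:3])[O-:1].O=S(=O)(c1ccc(Cl)cc1)[C:6]#[N:2]>>CC[N:5]1[CH2:3][N:2]=[C:6](S(=O)(=O)c2ccc(Cl)cc2)[O:1]1`. As drawn, from left to right, this step is a 1,3-dipolar cycloaddition of a nitrone to a cyano group.

What do you have on the left? Two molecules. In the nitrone, N5 carries a formal plus charge, the ethyl group, a double bond to the methylene carbon C3 and a single bond to O1, and O1 carries a formal minus charge. The partner is a sulfonyl cyanide. Its cyano group is the triple bond N2-C6, with N2 at the end and C6 bonded to sulfur. That sulfur carries two doubly bonded oxygens and a phenyl ring with a chlorine para to it.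

And on the right? One molecule with no formal charges, built on a five-membered ring of N5, C3, N2, C6 and O1. Which bonds are new? Two: C3-N2 forms, joining the methylene carbon of the nitrone to the nitrogen of the cyano group, and O1-C6 forms, joining the nitrone oxygen to the cyano carbon. Which bonds are gone? None: each pair of atoms bonded on the left is bonded on the right too. C3-N5 drops to a single bond. N2-C6 is a triple bond on the left and a double bond on the right. In the product, C3 has two nitrogen neighbours, N5 and N2, and C6 carries the sulfonyl group beside O1 and N2.

The energies are electronic, in the gas phase; reaction energies are differences between the separate, relaxed molecules of the two sides; the two levels differ in how the energy is computed, not in the structures: the geometries are those of B3LYP-D3(BJ)/def2-SVP. The reaction energy of this step is -34.1 kcal/mol at B3LYP-D3(BJ)/def2-SVP, -25.5 kcal/mol at B3LYP-D3(BJ)/def2-TZVP; that is a shift of +8.6 kcal/mol. Within the class, over 69 counted steps, the shift has its median at +7.3 kcal/mol; +6.0 kcal/mol to +8.2 kcal/mol holds eight of ten; not among those counted, this step lies over that span. On a further step of the class, the reaction energy at B3LYP-D3(BJ)/def2-TZVP is estimated as the one at B3LYP-D3(BJ)/def2-SVP plus 7.3 kcal/mol, usually to within 1.3 kcal/mol, that span's farthest reach from its median; such a margin covers the move from one level to the other and says nothing of the error left at the second. This step by the rule: -34.1 kcal/mol plus 7.3 kcal/mol comes to -26.8 kcal/mol, where B3LYP-D3(BJ)/def2-TZVP gives -25.5 kcal/mol; the difference, 1.3 kcal/mol, is inside the margin; taken over unchanged, the value at B3LYP-D3(BJ)/def2-SVP would lie 8.6 kcal/mol from the one at B3LYP-D3(BJ)/def2-TZVP; a step beyond the span's end nearer the median can still lie inside the margin, which is the span's longer side.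

How often such an estimate holds was counted on some computed cases of the class; for further cases it may hold less often.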